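Problem as set: acetaldehyde and the N-protonated nitro species react as `C[CH:6]=O.O=[NH+:1][O-]>>C[C:6](=O)[N+:1](=O)[O-].[H][H]`. What are the barrier and the reaction energy of this step? The convention for the answer: energies are given in electronic energy at B3LYP-D3/TZVP in the gas phase, unless something else is named, and a barrier is counted from the separate reactants, each as the data set optimised it on its own. The energies are the RGD1 data set's own, at B3LYP-D3/TZVP; the set assigned the saddle point to this reaction with a trained classifier and reports no path followed from it at a DFT level; bond orders and charges are ours, at B3LYP-D3(BJ)/def2-SVP on the data set's geometries.

Solution notes. Read the structures to begin with. In `C[CH:6]=O` the carbonyl carbon C6 carries a methyl group, the oxygen and the hydrogen H6. In `O=[NH+:1][O-]` the nitrogen N1 carries two oxygens and the hydrogen H1, and it is drawn with a positive formal charge. On the product side there are two molecules: `C[C:6](=O)[N+:1](=O)[O-]`, where C6 is bonded to N1, and dihydrogen, `[H][H]`. Four bonds change. C6-H6 breaks and N1-H1 breaks. H6-H1 forms and C6-N1 forms. The four reacting atoms C6, H6, H1 and N1 make a ring of four atoms at the saddle point.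

How high is the barrier? The forecaster reasoned that the hydrogen on carbon should leave like a hydride and the hydrogen on the positively charged nitrogen like a proton, so that the polarities would suit each other. It thought the bond from nitrogen to hydrogen would be weakly held. The forecaster argued that a four-membered ring making dihydrogen from two sigma bonds should still suffer from poor overlap, and that the barrier would remain large despite the helpful polarity. The calculation gives a barrier of 59.5 kcal/mol in electronic energy at B3LYP-D3/TZVP in the gas phase (above the separate reactants, each as the data set optimised it on its own). On the height of the barrier: the blind forecast of 52.0 kcal/mol for the barrier in electronic energy at B3LYP-D3/TZVP in the gas phase (above the separate reactants, each as the data set optimised it on its own) came out 7.5 kcal/mol too low.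

What about the two sides against each other? The calculation gives a reaction energy of 9.4 kcal/mol in electronic energy at B3LYP-D3/TZVP in the gas phase (between the molecules of the two sides, each as the data set optimised it on its own). For the way back, adding dihydrogen to the acyl nitro compound, it gives a reverse barrier of 50.1 kcal/mol in electronic energy at B3LYP-D3/TZVP in the gas phase (above the separate products, each as the data set optimised it on its own).

What does the saddle point look like? The forecaster expected the new bond between the two hydrogens to be stretched against that of dihydrogen itself, since it judged both breaking bonds to be fairly weak. It reasoned that the bond from nitrogen to hydrogen, as the weaker and more acidic of the two, should be clearly elongated. The geometry of the saddle point shows 0.89 Å for H6-H1 and 2.33 Å for C6-N1 and 1.58 Å for C6-H6 and 1.63 Å for N1-H1 at the transition state. On the hydrogen-hydrogen distance: the forecast of 1.00 Å for H6-H1 came out 0.11 Å too long, which counts as a hit. On the nitrogen-hydrogen distance: the forecast of 1.45 Å for N1-H1 came out 0.18 Å too short.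

How far has each bond come? A word on terms for my later self: by bond order is meant the Wiberg bond order in the IAO basis, by charge the IAO charge, at B3LYP-D3(BJ)/def2-SVP on the data set's geometries. For the two breaking bonds: C6-H6 has made 68% of its change in bond order at the transition state, and N1-H1 has made 78% of its change in bond order. For the two forming bonds: H6-H1 has made 47% of its change in bond order, and C6-N1 has made 17% of its change in bond order. Comparing the two new bonds directly, the bond order of C6-N1 at the transition state, 0.16, is smaller than that of H6-H1, 0.47. Against the carbon-hydrogen bond, at the transition state, C6-H6 is further along than C6-N1. Over the whole ring, on average the four forming and breaking bonds stand at 53% of their change in bond order at the transition state, and the transition state is central. For the four bonds as a set the calculation gives a synchronicity of 0.74 at the transition state.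

Where does the charge sit in the ring? The two hydrogens show up as H6 with a charge of -0.01 e at the transition state and H1 with a charge of 0.16 e. The two heavy atoms show up as C6 with a charge of 0.41 e and N1 with a charge of 0.30 e.

Answer: a barrier of 59.5 kcal/mol in electronic energy at B3LYP-D3/TZVP in the gas phase (above the separate reactants, each as the data set optimised it on its own); a reaction energy of 9.4 kcal/mol in electronic energy at B3LYP-D3/TZVP in the gas phase (between the molecules of the two sides, each as the data set optimised it on its own).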